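`C[C@:8]12[CH:4]=[CH:6][C@H:5]([CH2:10][CH2:9]1)[C:7]([N+](=O)[O-])=[C:2]2C(F)(F)F`

Start with the bicyclic skeleton as drawn. C8 is a bridgehead with a methyl group on it, and C5 is the other bridgehead, with a hydrogen. Three bridges run between them. C9 and C10 make a saturated two-carbon bridge. C4 and C6 make a double bond with one hydrogen at each end. C2 and C7 make the third bridge, also a double bond: C2, next to C8, carries the trifluoromethyl group, and C7, next to C5, carries the nitro group.

The step is `C[C@:8]12[CH:4]=[CH:6][C@H:5]([CH2:10][CH2:9]1)[C:7]([N+](=O)[O-])=[C:2]2C(F)(F)F>>C[c:8]1[cH:4][cH:6][cH:5][c:7]([N+](=O)[O-])[c:2]1C(F)(F)F.[CH2:10]=[CH2:9]`.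

The step drawn here, read from left to right, is a retro-Diels-Alder loss of an alkene from a bicyclooctadiene to an arene.

C8-C9 and C5-C10 break, so the saturated bridge leaves as ethene and C10-C9 rises to a double bond. The six-membered ring of C8, C4, C6, C5, C7 and C2 stays behind, with its methyl, trifluoromethyl and nitro groups side by side.

What does it cost to pull that bridge out, and what does the whole step cost? How far do those two answers differ from level to level?

The saddle point and the minima on both sides were optimised at B3LYP-D3(BJ)/def2-SVP, and each further level here is a single point on those structures. For the numbers, unless the sentence names something else, read every energy as electronic energy at B3LYP-D3(BJ)/def2-SVP in the gas phase and every barrier as measured from the reactant at its lowest located minimum.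

Getting over the saddle point takes a 28.5 kcal/mol barrier at B3LYP-D3(BJ)/def2-SVP in the gas phase, in electronic energy, above the reactant at its lowest located minimum. The whole step comes with a 1.8 kcal/mol reaction energy at B3LYP-D3(BJ)/def2-SVP in the gas phase, in electronic energy, between the separate, relaxed molecules of the two sides.

Now change the method and take M06-2X/6-311+G(d,p). The saddle point now stands at a 32.6 kcal/mol barrier at M06-2X/6-311+G(d,p)//B3LYP-D3(BJ)/def2-SVP in the gas phase, in electronic energy, above the reactant at its lowest located minimum. For the whole step, this single point gives a 4.1 kcal/mol reaction energy at M06-2X/6-311+G(d,p)//B3LYP-D3(BJ)/def2-SVP in the gas phase, in electronic energy, between the separate, relaxed molecules of the two sides. From B3LYP-D3(BJ)/def2-SVP to M06-2X/6-311+G(d,p)//B3LYP-D3(BJ)/def2-SVP the barrier, counted from the reactant at its lowest located minimum, rises by 4.1 kcal/mol; both barriers are in electronic energy in the gas phase.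

Then comes PBE0-D3(BJ)/def2-SVP, which shares its basis set with the level of the optimisation. Crossing the saddle point here takes a 34.7 kcal/mol barrier at PBE0-D3(BJ)/def2-SVP//B3LYP-D3(BJ)/def2-SVP in the gas phase, in electronic energy, above the reactant at its lowest located minimum. The two sides of the equation are separated by an 11.6 kcal/mol reaction energy at PBE0-D3(BJ)/def2-SVP//B3LYP-D3(BJ)/def2-SVP in the gas phase, in electronic energy, between the separate, relaxed molecules of the two sides. From B3LYP-D3(BJ)/def2-SVP to PBE0-D3(BJ)/def2-SVP//B3LYP-D3(BJ)/def2-SVP the barrier, counted from the reactant at its lowest located minimum, rises by 6.2 kcal/mol; both barriers are in electronic energy in the gas phase.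

The last entry keeps that method and changes the basis set. The crossing here takes a 33.2 kcal/mol barrier at PBE0-D3(BJ)/def2-TZVP//B3LYP-D3(BJ)/def2-SVP in the gas phase, in electronic energy, above the reactant at its lowest located minimum. The whole step comes with a 6.8 kcal/mol reaction energy at PBE0-D3(BJ)/def2-TZVP//B3LYP-D3(BJ)/def2-SVP in the gas phase, in electronic energy, between the separate, relaxed molecules of the two sides. From B3LYP-D3(BJ)/def2-SVP to PBE0-D3(BJ)/def2-TZVP//B3LYP-D3(BJ)/def2-SVP the barrier, counted from the reactant at its lowest located minimum, rises by 4.7 kcal/mol; both barriers are in electronic energy in the gas phase.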